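How far is the barrier of this step corrected, and what margin do I keep on a further step like it?

Let us start with the drawing, `O=[CH:6][CH2:3]O.N/[CH:8]=[CH:9]/N>>N[C@H:8]([CH:6]=O)[C@H:9](N)[CH2:3]O`, and with what sits at the reacting atoms. The left-hand molecule `O=[CH:6][CH2:3]O` is a two-carbon aldehyde: C6 is the aldehyde carbon, double-bonded to oxygen and carrying one hydrogen, and next to it stands C3, a methylene carbon with a hydroxyl group. The partner `N/[CH:8]=[CH:9]/N` is an alkene of two carbons, C8 and C9, each carrying one hydrogen and one amino group, and the two amino groups are drawn trans across the double bond.

The steps of one class all share one pattern of changing bonds between the same elements; in this step two carbon-carbon bonds form, a carbon-carbon bond breaks and a carbon-carbon double bond becomes a single bond; the members are steps that start from two molecules, taken from a public data set and computed anew. Membership goes by the changing bonds and by which of them share an atom, not by what else the molecules bear; the largest member has 10 non-hydrogen atoms.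

Now the bonds. C3-C6, the single bond that holds the two carbons of the aldehyde to each other, breaks. C3-C9 forms, which links the methylene carbon to one alkene carbon, and C6-C8 forms, which links the aldehyde carbon to the other. C9-C8 drops to a single bond. At the saddle point the reacting atoms form a ring of four atoms, in the sequence C3, C6, C8, C9. What is new in the product `N[C@H:8]([CH:6]=O)[C@H:9](N)[CH2:3]O` is a chain of four carbons: C6, C8, C9, C3. C8 now bears the aldehyde group, an amino group and a hydrogen; C9 bears a hydroxymethyl group, an amino group and a hydrogen; both are drawn as stereocentres.

Both barriers count from the separated molecules, at B3LYP-D3(BJ)/def2-SVP, with geometries and harmonic frequencies of that level, as ideal gases at 298.15 K and 1 atm each; in this class two molecules meet at the saddle point. To the electronic barrier are added the changes in zero-point energy and thermal enthalpy and the entropy term, which is minus the temperature times the change in entropy. This step's barrier goes from 45.0 kcal/mol in electronic energy to 57.7 kcal/mol in free energy: by +12.7 kcal/mol. At the saddle point the two partners travel and tumble as one body; the free motion that is lost shows in the entropy term, +12.2 kcal/mol by itself. Among 186 steps of this class the correction runs from +12.2 kcal/mol to +15.2 kcal/mol in four cases of five, with +13.8 kcal/mol as its median; the step told here lies inside that range. On a further step of the class add 13.8 kcal/mol to the electronic barrier and keep a margin of 1.6 kcal/mol: that held in at least four of five counted steps. Here: 45.0 kcal/mol plus 13.8 kcal/mol makes 58.8 kcal/mol, against 57.7 kcal/mol computed: 1.1 kcal/mol apart, inside the margin.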